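`CO[C:5](=[CH2:2])[O:9][CH2:7][C:8](C(=O)N(C)C)=[CH2:6]`

One group differs, and I start there. The group on C8 is dimethylcarbamoyl in `[CH2:2]=[C:5](OC)[O:9][CH2:7][C:8](=[CH2:6])C(=O)N(C)C` and cyclopropyl in `C=C(OC)OCC(=C)C1CC1`. Everything else in the two molecules is identical, and I name each member by its group.

Where does that group sit relative to the reaction? I walk along the chain. C2 is the methylene end on C5. C5 also carries a methoxy group and O9. O9 leads to C7, C7 to C8, and C8 carries the methylene end C6. Those are the six reacting atoms, and C8 is one of them. C2-C6 forms. O9-C7 breaks. C5-O9 rises to a double bond. C2-C5 drops to a single bond. C7-C8 rises to a double bond. C8-C6 drops to a single bond. C8 gains no neighbour and loses none. Only its bonds to C6 and C7 change. The group therefore stands on a reacting atom, directly beside both ends of the new arrangement.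

That leaves me with questions. How high is the barrier in each member? What happens at the two bonds that are actually made and broken?

I need energies now. Unless something else is named, an energy here is an electronic energy at ωB97M-V/def2-TZVP on geometries from B3LYP-D3(BJ)/def2-SVP in the gas phase, and a barrier is counted from the reactant at its lowest located minimum. In the calculation, going from the dimethylcarbamoyl member to the cyclopropyl member raises the barrier in electronic energy above the reactant at its lowest located minimum at ωB97M-V/def2-TZVP//B3LYP-D3(BJ)/def2-SVP in the gas phase by 3.2 kcal/mol, from 21.8 kcal/mol to 25.0 kcal/mol.

Next I look at each transition state. Bond orders are Wiberg bond orders in the IAO basis, at B3LYP-D3(BJ)/def2-SVP.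

C7 is bonded to C8, and it holds the bond that breaks. I take O9-C7 now. In the optimised structures, O9-C7 at the transition state of the dimethylcarbamoyl member, 1.72 Å, is shorter than that bond at the transition state of the cyclopropyl member, 1.86 Å.

C6 is the other neighbour of C8, and it receives the new bond. I take C2-C6 now. Here the calculation has it that C2-C6 at the transition state of the cyclopropyl member, 2.47 Å, is longer than that bond at the transition state of the dimethylcarbamoyl member, 2.28 Å.

How far has each member come overall? The mean share of their change in bond order that the two forming and breaking bonds have made at the transition state of the dimethylcarbamoyl member, 34%, and that at the transition state of the cyclopropyl member, 36%, are about the same. The transition state is early in both members.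

Which bond is further along in each one? At the transition state of the dimethylcarbamoyl member, O9-C7 and C2-C6 are about equally far along. Turning to the other member, O9-C7 is further along than C2-C6 at the transition state of the cyclopropyl member.

How evenly do the two bonds change? The synchronicity at the transition state of the cyclopropyl member, 0.71, is smaller than that at the transition state of the dimethylcarbamoyl member, 0.94.

I still have to see where the step ends. Both products carry the new ester group and the new double bond at C8. In the calculation, the reaction energy in electronic energy between the separate, relaxed molecules of the two sides at ωB97M-V/def2-TZVP//B3LYP-D3(BJ)/def2-SVP in the gas phase for the cyclopropyl member, -37.0 kcal/mol, is higher than that for the dimethylcarbamoyl member, -39.1 kcal/mol.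

Now I return to the bond I took up at the start. Does the O9-C7 distance at the transition state go along with the barrier here?

In this pair the lower barrier in electronic energy above the reactant at its lowest located minimum at ωB97M-V/def2-TZVP//B3LYP-D3(BJ)/def2-SVP in the gas phase goes with the shorter O9-C7 distance at the transition state.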